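Start with what you can read off the drawing, before any energy comes in: `CO[C:4]([CH:9]=[CH2:3])=[CH2:1].CC(=O)[C:6]#[C:8]C(F)(F)F>>CO[C:4]1=[CH:9][CH2:3][C:8](C(F)(F)F)=[C:6](C(C)=O)[CH2:1]1`. What sits on the reacting atoms? In the left-hand molecule, C1 and C3 are methylene ends. C4 carries the methoxy group and is bonded to C1, while C9 stands between C4 and C3 and carries one hydrogen. In the alkyne, C8 carries the trifluoromethyl group and C6 carries the acetyl group. Which bonds must change? Two bonds form: C3-C8 and C1-C6. C9-C4 rises to a double bond, C3-C9 drops to a single bond and C4-C1 drops to a single bond. C8-C6 is drawn triple on the left and double on the right. The product has a ring of six carbon atoms. At the transition state, the reacting atoms form a ring of six atoms.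

The step drawn here, read from left to right, is a Diels-Alder reaction with an alkyne as the dienophile. Turning an acyl group about its bond to the alkyne carbon can give more than one saddle point, and only one of them is given here, so its barrier is not shown to be the lowest; in a check of twelve reactions of ester and ketone alkynes (b3lyp-d3bj with def2-svp, three starts each, one group turned) two or three were found, the next about as high as the lowest on ten.

Three questions are open for you now. How high is this saddle point? From which starting point do you count it? And what happens to the number when you change the method? You need a convention for all three: here the level is ωB97M-V/def2-TZVP//B3LYP-D3(BJ)/def2-SVP in the gas phase, energies are told in electronic energy and a barrier is measured from the separated molecules, save where something else is named. Take the height: the calculation arrives at a barrier that comes to 14.3 kcal/mol in electronic energy above the separated molecules at ωB97M-V/def2-TZVP//B3LYP-D3(BJ)/def2-SVP in the gas phase.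

Now the starting point. The two partners can also meet in a complex, and that minimum is a zero of its own. Counting from it, you get a barrier that comes to 18.6 kcal/mol in electronic energy above the complex of the two partners at ωB97M-V/def2-TZVP//B3LYP-D3(BJ)/def2-SVP in the gas phase. Now turn to the method that supplied the structures. How far apart do the two zeros lie there? Counted from the complex of the two partners the barrier in electronic energy at B3LYP-D3(BJ)/def2-SVP in the gas phase is 6.3 kcal/mol higher than counted from the separated molecules. The depth of the complex is no sharp number here: in a double-zeta basis close partners borrow each other's basis functions, and that lowers both the complex and the transition state by a few kcal/mol against the separated molecules.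

Next, leave the structures alone and change only the method used for the energy. What do you get?

Keeping the structures of the saddle point and of the minima on both sides as B3LYP-D3(BJ)/def2-SVP gave them, the barrier in electronic energy above the separated molecules in the gas phase is 6.8 kcal/mol at B3LYP-D3(BJ)/def2-SVP, 6.0 kcal/mol at B3LYP-D3(BJ)/6-31G(d), 14.5 kcal/mol at M06-2X/def2-TZVP, 11.3 kcal/mol at ωB97X-D/def2-SVP and 14.3 kcal/mol at ωB97M-V/def2-TZVP. What does each alternative do against the reference? Take the one with the triple-zeta basis: with B3LYP-D3(BJ)/def2-SVP as the reference, M06-2X/def2-TZVP//B3LYP-D3(BJ)/def2-SVP gives a barrier, counted from the separated molecules, that is 7.7 kcal/mol higher, in electronic energy in the gas phase. Next in the row, with B3LYP-D3(BJ)/def2-SVP as the reference, ωB97X-D/def2-SVP//B3LYP-D3(BJ)/def2-SVP gives a barrier, counted from the separated molecules, that is 4.5 kcal/mol higher, in electronic energy in the gas phase. And the remaining one? Here, with B3LYP-D3(BJ)/def2-SVP as the reference, B3LYP-D3(BJ)/6-31G(d)//B3LYP-D3(BJ)/def2-SVP moves the barrier, counted from the separated molecules, by no more than 0.8 kcal/mol, in electronic energy in the gas phase: the two values count as about the same.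

Where does the step lead, then, once both new bonds stand? The step has a reaction energy that comes to -62.2 kcal/mol in electronic energy between the minima at the two ends of the path at ωB97M-V/def2-TZVP//B3LYP-D3(BJ)/def2-SVP in the gas phase. The path shows a reaction energy that comes to -61.9 kcal/mol in electronic energy between the minima at the two ends of the path at B3LYP-D3(BJ)/def2-SVP in the gas phase.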